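What can be read off the drawing, before anything is claimed? The step as drawn is `CC(c1sc(c(C(N2CCNC(=O)CC2)=O)c1)NC(N(C[CH:8]=[CH2:7])c1c(Cl)c(Cl)c(c[c:9]1)F)=O)(C)C>>c1(c(sc(c1)C(C)(C)C)NC(=O)N1c2[c:9]([C@@H:8](C1)[CH2:7])cc(F)c(c2Cl)Cl)C(N1CCC(=O)NCC1)=O`. C9 is the aryl ring carbon that carries the unpaired electron. One neighbour of C9 is a ring carbon bearing hydrogen; the other is the ring carbon bonded to the urea nitrogen. That same nitrogen carries the allyl group, whose methylene links it to C8, and C8 is doubly bonded to the terminal carbon C7. The two chlorines and the fluorine stand on other carbons of the aryl ring.

As drawn, the step is an attack of an aryl radical on an allyl group that closes a five-membered ring.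

What has to change between the two drawings? C8-C9 forms. The new ring in the product has five members. C7-C8 drops to a single bond, and the unpaired electron of the product sits on the terminal methylene, C7.

Two things now have to be known. How far apart are the two joining carbons at the transition state, and what has happened to the double bond there? The optimised structures have C8-C9 of length 2.32 Å in the transition structure and C8-C9 measuring 1.52 Å at the product end. For the other bond, the calculation shows C7-C8 at 1.32 Å at the path's start, C7-C8 measuring 1.34 Å at the saddle and C7-C8 measuring 1.48 Å in the path's last minimum.

How high is the climb, and where does the step finish? For the energies, the scale is gas-phase free energy (298 K, 1 atm, low modes after Grimme), from the starting minimum. The source of both energies and geometries is a neural network potential, OrbMol v2. The step has a 5.9 kcal/mol barrier. Beside it stands a reaction energy of -30.9 kcal/mol, between the path's two minima. The barrier rests on a single initial conformer. The potential was built to copy ωB97M-V with def2-TZVPD.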